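`N#CC[CH:5]=[CH2:10].Fc1c(F)c(F)c([C:1](=[O:4])[O:7][OH:2])c(F)c1F`

C5 and C10 are the two carbons of a double bond. C10 is a methylene end, while C5 carries a methylene group that bears the cyano group. In the other partner, O2 and O7 form a peroxide link, with H2 sitting on O2. O7 is bonded to C1, which is double-bonded to O4 and carries a fluorinated ring. The reaction as drawn is `N#CC[CH:5]=[CH2:10].Fc1c(F)c(F)c([C:1](=[O:4])[O:7][OH:2])c(F)c1F>>N#CC[C@@H:5]1[CH2:10][O:2]1.Fc1c(F)c(F)c([C:1]([OH:4])=[O:7])c(F)c1F`.

The step drawn here, read from left to right, is an epoxidation of an alkene by a peracid (the Prilezhaev reaction).

The bonds C10-O2, C5-O2 and H2-O4 form, and O2-H2 and O2-O7 break. O2 ends up bonded to C5 and C10, and H2 ends up on O4.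

What would one expect from these groups? The forecaster reasoned that the fluorinated ring would pull electron density from the peroxide group and make O2 strongly electrophilic. The forecaster reasoned that the cyano group on its methylene would dampen the density at the double bond. The forecaster concluded that these two effects would pull in opposite directions on the height of the barrier. The forecaster thought that H2 would stay on O2 at the transition state and shift to O4 only on the descent, so C10-O2 should change before H2-O4. The forecaster inferred that the transition state would sit near the middle of the path, since O2-O7 would be stretched and both carbon-oxygen distances partly closed. The forecaster argued that the late shift of H2 would give the path two stages, oxygen transfer and then proton relay.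

The level is B3LYP-D3(BJ)/def2-SVP in the gas phase, the energies are given in electronic energy and a barrier is counted from the complex of the two partners, unless something else is named. The bond orders are of Wiberg's kind, in the IAO basis.

How high is the barrier? The calculation gives a 28.0 kcal/mol barrier in electronic energy above the complex of the two partners at ωB97M-V/def2-TZVP//B3LYP-D3(BJ)/def2-SVP in the gas phase. Beside it stands a 19.5 kcal/mol barrier in electronic energy above the complex of the two partners at B3LYP-D3(BJ)/def2-SVP in the gas phase. The blind forecast of 17.0 kcal/mol for the barrier in electronic energy above the complex of the two partners at B3LYP-D3(BJ)/def2-SVP in the gas phase came out 2.5 kcal/mol too low.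

Where does the transition state lie? The transition state is reached at 42% of the stretch of the path in which the bonds change. The blind forecast that the transition state would be central does not hold: early or late is judged here by the bond orders: on average the several forming and breaking bonds have come 28% of their way at the transition state (early under 40%, late over 60%), which makes it early; the place on the way, in per cent of the stretch, is a second measure.

The atom to watch next is O2, with its neighbours C5, C10, H2 and O7. In the calculation, around O2, 49% of the way along the stretch of the path in which the bonds change, the electronic energy at B3LYP-D3(BJ)/def2-SVP in the gas phase lies 19.0 kcal/mol above the complex of the two partners; C10-O2 measures 2.06 Å (bond order 0.38), C5-O2 measures 1.93 Å (0.41), H2-O4 measures 1.58 Å (0.18), O2-H2 measures 1.02 Å (0.68), O2-O7 measures 1.91 Å (0.42).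

Do the bonds change together or one after the other? Along the path O2-O7 changes before H2-O4, and along the path O2-H2 lags behind C5-O2. Along the path H2-O4 and O2-H2 change together. On the sequence of the bonds, the blind forecast that C10-O2 would change before H2-O4 along the path has the numbers leaning in its favour: the bond orders put C10-O2 ahead, though the lead is not wide enough on every measure for a firm call. As for the shape of the path, the forecast that the path would run in two stages does not hold: the path has a single stage.

What of H2, between O2 and O4? For these atoms, 100% of the way along the stretch of the path in which the bonds change, the electronic energy at B3LYP-D3(BJ)/def2-SVP in the gas phase lies 28.5 kcal/mol below the complex of the two partners; C10-O2 measures 1.64 Å (bond order 0.86), C5-O2 measures 1.52 Å (0.88), H2-O4 measures 1.01 Å (0.68), O2-H2 measures 1.57 Å (0.17), O2-O7 measures 2.29 Å (0.02).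

The path goes on beyond the point at 100% of that stretch: the energy there is still 27.9 kcal/mol above the minimum at the product end of the path. The step has a reaction energy that comes to -56.4 kcal/mol in electronic energy between the minima at the two ends of the path at B3LYP-D3(BJ)/def2-SVP in the gas phase.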